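Methoxymethyl member: `O=[N+]([O-])c1ccc([C:8]#[N+:4][CH2-:1])cc1.COC[C:5]#[CH:2]>>COC[C:5]1=[CH:2][CH2:1][N:4]=[C:8]1c1ccc([N+](=O)[O-])cc1`. Cyclopropyl member: `O=[N+]([O-])c1ccc([C:8]#[N+:4][CH2-:1])cc1.C1CC1[C:5]#[CH:2]>>O=[N+]([O-])c1ccc([C:8]2=[N:4][CH2:1][CH:2]=[C:5]2C2CC2)cc1`. Read from left to right, both reactions drawn here are of one class: each is a 1,3-dipolar cycloaddition of a nitrile ylide to an alkyne.

Same in both: the nitrile ylide `O=[N+]([O-])c1ccc([C:8]#[N+:4][CH2-:1])cc1`. Its chain runs from the para-nitrophenyl ring through C8, triple-bonded to N4, to the methylene end C1. N4 carries the formal plus charge and C1 the formal minus. The other partner is a terminal alkyne in each case, with C5 triple-bonded to C2 and the alkyne hydrogen on C2. Two bonds form in each reaction: C8-C5 and C1-C2. No bond breaks. C5-C2 drops to a double bond, and in the drawing C8-N4 goes from triple to double.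

The one change sits on C5, an atom that gains a bond. The methoxymethyl member has a methylene on C5, and that methylene carries the methoxy oxygen. The cyclopropyl member has its cyclopropyl group on C5, bonded through one ring carbon. Each product has a new five-membered ring made of C8, N4, C1, C2 and C5. In that ring, C8-N4 and C5-C2 are double bonds, C1 is a methylene between N4 and C2, and the formal charges on N4 and C1 are gone. The para-nitrophenyl ring stays on C8, and the varied group stays on C5.

A gap is called only where it is larger than 1.0 kcal/mol; either member's barrier starts from the separated molecules; every barrier below is computed at B3LYP-D3(BJ)/def2-SVP in the gas phase; one set of geometries, from B3LYP-D3(BJ)/def2-SVP, serves both kinds of energy, and the harmonic frequencies come from there too; a zero-point-corrected energy holds the electronic energy and the zero-point energy of the harmonic vibrations. In electronic energy one finds a barrier of 2.0 kcal/mol for the methoxymethyl member and of 5.1 kcal/mol for the cyclopropyl member: the two lie 3.1 kcal/mol apart, and the methoxymethyl member has the lower barrier. In the zero-point-corrected energy the calculation gives 2.8 kcal/mol for the methoxymethyl member and 5.7 kcal/mol for the cyclopropyl member; between the two lies a gap of 2.9 kcal/mol, the methoxymethyl member being the lower. From electronic energy to the zero-point-corrected energy the methoxymethyl member's barrier moves by +0.8 kcal/mol and the cyclopropyl member's by +0.6 kcal/mol; the gap, the cyclopropyl member's barrier less the methoxymethyl member's, goes from +3.1 kcal/mol to +2.9 kcal/mol: a move of 0.2 kcal/mol. For the 136 pairs counted in this class, which 153 reactions make up, the same change of the kind of energy moves a barrier by 0.9 kcal/mol in the median and a pair's gap by 0.2 kcal/mol, sizes without sign; eight of ten gaps move by 0.4 kcal/mol or less; counted over the 99 pairs whose gap is called in electronic energy: the same order in the zero-point-corrected energy in 94, the other order in none, too close to call in 5; this pair is among those counted. If a further pair of this class is in question, the gap in the zero-point-corrected energy is estimated as the gap in electronic energy, plus or minus 0.4 kcal/mol in eight cases of ten; the barriers themselves move at least twice as far: 0.9 kcal/mol in the median against 0.2 kcal/mol; these numbers are on the change of the kind of energy alone, not on how true the harmonic treatment is. With 0.2 kcal/mol, the move of this pair's gap lies within the 0.4 kcal/mol that eight of ten keep; the pair's order holds: the methoxymethyl member has the lower barrier in electronic energy and in the zero-point-corrected energy.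

How often such an estimate holds was counted on some computed cases of the class; for further cases it may hold less often.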